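Reading this as a synthetic chemist, I start where the forecaster started. It could see the drawing, the bonds that change, the level and the medium; it could see none of the calculation's numbers. It was also asked about the boat form, in which the six atoms of the reacting ring would lie roughly as in the boat form of cyclohexane, not as in its chair form.

The step as drawn is `COc1cccc(S[C:5]([O:4][CH2:2][CH:6]=[CH2:9])=[S:3])c1>>COc1cccc(S[C:5](=[O:4])[S:3][CH2:9][CH:6]=[CH2:2])c1`. On the left, C5 carries the sulfur of the aryl group, a double bond to S3 and a single bond to O4. O4 carries the allyl chain, with C2 as its methylene end and a double bond between C6 and C9. On the right, S3 carries that chain through C9, the chain's double bond lies between C2 and C6, and C5 has its double bond to O4. As drawn, from left to right, this step is a concerted [3,3] rearrangement of an O-allylic thiono compound to the S-allylic thiolo compound. S3-C9 forms and O4-C2 breaks. At C5, the drawing has C5-O4 rise to a double bond and S3-C5 drop to a single bond. Along the chain, C2-C6 rises to a double bond and C6-C9 drops to a single bond. The reacting atoms form a ring of six: S3, C5, O4, C2, C6 and C9.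

From these drawings the forecaster judged the trade of bonds to be strongly favourable. It reasoned that a carbon-oxygen double bond in place of a carbon-sulfur double bond should pay for the change. It concluded that a product lying so low should give an early transition state. The forecaster thought that large, soft sulfur would bond at long range. The forming bond should still be long and loose at the saddle point, and the breaking bond should have stretched only moderately. For the barrier, the forecaster reasoned that the boat would be a poorer arrangement than a chair. The forecaster pictured eclipsing along the ring and a poor alignment of the sulfur and oxygen ends. It expected a shift of this kind to need only mild heating, with the boat barrier sitting above the chair barrier.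

Now the saddle point, starting at the sulfur end. The finished product has S3-C9 measuring 1.85 Å at the product end of the path. The saddle point itself has S3-C9 measuring 2.59 Å at the transition state. The forecast of 2.55 Å for S3-C9 came out 0.04 Å too short, which counts as a hit. Then the oxygen end, where the starting material has O4-C2 measuring 1.45 Å at the reactant end of the path. The optimised saddle point has O4-C2 measuring 1.90 Å at the transition state. The forecast of 2.05 Å for O4-C2 came out 0.15 Å too long, which counts as a hit.

The bond orders are of Wiberg's kind, in the IAO basis and the charges are IAO charges, at B3LYP-D3(BJ)/def2-SVP. How far has each bond come at the saddle point? The bond that forms stands at an S3-C9 bond order of 0.30 at the transition state, and the bond that breaks stands at an O4-C2 bond order of 0.43. At C5 there is a C5-O4 bond order of 1.44 beside an S3-C5 bond order of 1.40. Along the chain there is a C2-C6 bond order of 1.35 beside a C6-C9 bond order of 1.56. S3-C9 has covered 31% of the way to its product bond order, and O4-C2 has covered 52% of the way to its product bond order. At the transition state, O4-C2 is further along than S3-C9. The two forming and breaking bonds have made 41% of their change in bond order on average at the transition state. The same structure carries a synchronicity of 0.74 at the transition state. The blind forecast that the transition state would be early does not hold: this is a central transition state. The path has a single stage.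

Next, the two heteroatoms of the ring. The calculation starts from O4 with a charge of -0.30 e at the reactant end of the path and S3 with a charge of -0.18 e. It then comes to O4 with a charge of -0.38 e at the transition state and S3 with a charge of -0.16 e.

Energy is the remaining question. The level is ωB97M-V/def2-TZVP//B3LYP-D3(BJ)/def2-SVP in the gas phase and the energies are given in free energy (low modes after Grimme, 1 M), unless something else is named; a barrier is counted from the minimum at the reactant end of the path. The path computed for this step runs through the boat saddle point. The step has a reaction energy in free energy (low modes after Grimme, 1 M) between the minima at the two ends of the path at ωB97M-V/def2-TZVP//B3LYP-D3(BJ)/def2-SVP in the gas phase that comes to -15.8 kcal/mol. Keeping the structures of the saddle point and of the minima on both sides as B3LYP-D3(BJ)/def2-SVP gave them, the barrier in free energy (low modes after Grimme, 1 M) above the minimum at the reactant end of the path in the gas phase is 24.2 kcal/mol at B3LYP-D3(BJ)/def2-SVP, 24.7 kcal/mol at B3LYP/6-31G(d), 28.2 kcal/mol at ωB97X-D/6-311+G(d,p), 29.5 kcal/mol at ωB97X-D/def2-TZVP and 29.4 kcal/mol at ωB97M-V/def2-TZVP. The blind forecast of 30.0 kcal/mol for the barrier in free energy (low modes after Grimme, 1 M) above the minimum at the reactant end of the path at ωB97M-V/def2-TZVP//B3LYP-D3(BJ)/def2-SVP in the gas phase came out 0.6 kcal/mol too high, which counts as a hit.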